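Start with the drawing. `[S-:8][N+:2]#[C:3]c1ccccc1Cl` is a short chain: a chlorophenyl ring, with its chlorine ortho to the point of attachment, sits on C3, C3 is bonded to N2, and N2 is bonded to the terminal S8. As drawn, N2 carries the formal plus charge and S8 the formal minus charge, and S8 bears no substituent. `[CH:1]#[C:9]C(C)(C)C` has a tert-butyl group on C9, and C9 is triple-bonded to C1, which bears only a hydrogen. So C3 and S8, the two ends of one molecule, have to meet C9 and C1, the two ends of the other, and there are two ways to pair them.

On the substituted carbon at carbon path, `Clc1ccccc1[C:3]#[N+:2][S-:8].CC(C)(C)[C:9]#[CH:1]>>CC(C)(C)[c:9]1[c:3](-c2ccccc2Cl)[n:2][s:8][cH:1]1`, C3-C9 and S8-C1 form. On the substituted carbon at sulfur path, `Clc1ccccc1[C:3]#[N+:2][S-:8].CC(C)(C)[C:9]#[CH:1]>>CC(C)(C)[c:9]1[s:8][n:2][c:3](-c2ccccc2Cl)[cH:1]1`, C3-C1 and S8-C9 form. Both products are five-membered rings with sulfur bonded to nitrogen. In `CC(C)(C)c1csnc1-c1ccccc1Cl` the tert-butyl group and the aryl ring stand on adjacent ring carbons. In `CC(C)(C)c1cc(-c2ccccc2Cl)ns1` the tert-butyl group stands on the ring carbon bonded to sulfur, and a hydrogen-bearing ring carbon separates it from the aryl-bearing carbon.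

The forecaster reasoned that orbital matching would discriminate only weakly between the two pairings. It thought that a larger coefficient on C1 would favor bonding at S8, but it judged that effect to be small. The forecaster argued that contact between the groups would decide the matter. On the substituted carbon at carbon path, the tert-butyl group would have to approach C3, close to the aryl ring and its ortho chlorine. On the substituted carbon at sulfur path, the tert-butyl group would approach a sulfur with no substituent, and the small C1 would bond to C3. The forecaster expected that the substituted carbon at sulfur path would have the lower barrier. It also guessed the size of the gap between the two barriers, reasoning that the opposing orbital preference would be weak and that the contact on the other path should be serious but not crippling.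

One note for later me: energies are given in electronic energy at ωB97M-V/def2-TZVP//B3LYP-D3(BJ)/def2-SVP in the gas phase, unless something else is named, and a barrier is counted from the separated molecules. On the ordering of the two paths: the blind forecast that the substituted carbon at sulfur path would have the lower barrier holds: the barrier in electronic energy above the separated molecules at ωB97M-V/def2-TZVP//B3LYP-D3(BJ)/def2-SVP in the gas phase on the substituted carbon at sulfur path, 11.5 kcal/mol, is lower than that on the substituted carbon at carbon path, 15.0 kcal/mol. The blind forecast of 2.5 kcal/mol for the gap by which the substituted carbon at sulfur path would lie below the other, both barriers taken in electronic energy above the separated molecules at ωB97M-V/def2-TZVP//B3LYP-D3(BJ)/def2-SVP in the gas phase, came out 1.0 kcal/mol too small, which counts as a hit.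

The substituted carbon at sulfur path is favoured over the substituted carbon at carbon path, of the paths computed, and the barrier in electronic energy above the separated molecules at ωB97M-V/def2-TZVP//B3LYP-D3(BJ)/def2-SVP in the gas phase of the substituted carbon at carbon path lies 3.5 kcal/mol above that of the substituted carbon at sulfur path. A second pair of barriers belongs beside these: the barrier in electronic energy above the separated molecules at B3LYP-D3(BJ)/def2-SVP in the gas phase on the substituted carbon at carbon path, 11.4 kcal/mol, is higher than that on the substituted carbon at sulfur path, 6.9 kcal/mol. For the two ring products, the reaction energy in electronic energy between the separate, relaxed molecules of the two sides at ωB97M-V/def2-TZVP//B3LYP-D3(BJ)/def2-SVP in the gas phase on the substituted carbon at carbon path, -83.0 kcal/mol, is higher than that on the substituted carbon at sulfur path, -85.9 kcal/mol.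

Now the transition states themselves, with a note on terms: by bond order is meant the Wiberg bond order in the IAO basis, by charge the IAO charge, at B3LYP-D3(BJ)/def2-SVP. The transition state is early in both paths. The two paths are about the same in the mean share of their change in bond order that the two forming bonds have made and the synchronicity, all at the transition state. S8-C1 and C3-C9 are about equally far along at the transition state of the substituted carbon at carbon path.

Where do the two paths part, then? The charges are the place to look, beginning with the two alkyne carbons. The calculation shows C1 with a charge of -0.27 e at the transition state of the substituted carbon at sulfur path and C9 with a charge of -0.01 e. Turning to the other path, the same pair appears as C1 with a charge of -0.23 e at the transition state of the substituted carbon at carbon path and C9 with a charge of -0.08 e. Sulfur comes next: the charge on S8 at the transition state of the substituted carbon at sulfur path, 0.01 e, is more negative than that at the transition state of the substituted carbon at carbon path, 0.08 e.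

Does the charge on S8 at the transition state go along with the barrier in this pair?

In this pair the lower barrier in electronic energy above the separated molecules at ωB97M-V/def2-TZVP//B3LYP-D3(BJ)/def2-SVP in the gas phase goes with the less positive charge on S8 at the transition state.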